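`C[B:9](C)[C@@H:6]1[CH:8]=[CH:4][CH:5]=[C:3]1c1ccco1`

Student: Which bonds change when the boryl group on this furan-bearing cyclopentadiene shifts, and how large is the barrier?

Tutor: Start at boron: B9-C8 forms and B9-C6 breaks in `C[B:9](C)[C@@H:6]1[CH:8]=[CH:4][CH:5]=[C:3]1c1ccco1>>C[B:9](C)[C@H:8]1[CH:6]=[C:3](c2ccco2)[CH:5]=[CH:4]1`. The step drawn here, read from left to right, is a [1,5]-sigmatropic shift of a boryl group around a cyclopentadiene ring.

Take the reactant, `C[B:9](C)[C@@H:6]1[CH:8]=[CH:4][CH:5]=[C:3]1c1ccco1`, from the boron outward. B9 carries two methyl groups and is bonded to one ring carbon, C6, which gives boron three neighbours. C6 is the one saturated carbon of the five-membered ring. It bears B9 and one hydrogen, it is drawn as a stereocentre, and its ring neighbours are C8 and C3. The two ring double bonds are drawn between C8 and C4 and between C5 and C3, with a single bond between C4 and C5. C8, C4 and C5 each bear one hydrogen. C3 bears no hydrogen; it carries the furan ring, joined through the furan carbon next to the oxygen.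

Four ring bonds change their order as drawn. C6-C3 rises to a double bond. C4-C5 rises to a double bond. C8-C4 drops to a single bond. C5-C3 drops to a single bond. The furan ring is drawn alike on both sides, and every hydrogen remains on its carbon.

The product, `C[B:9](C)[C@@H:8]1[CH:4]=[CH:5][C:3](c2ccco2)=[CH:6]1`, is a new cyclopentadiene with boron on C8, now the saturated ring carbon and the drawn stereocentre; C6, bearing one hydrogen, lies between C8 and the furan-bearing C3.

Gas phase, electronic energies, barriers from the reactant at its lowest located minimum; the geometries come from B3LYP-D3(BJ)/def2-SVP. This step's barrier reads 4.7 kcal/mol at B3LYP-D3(BJ)/def2-SVP and 5.4 kcal/mol at B3LYP-D3(BJ)/def2-TZVP, a move by +0.7 kcal/mol. Its class, 38 steps computed alike, has a median of +0.7 kcal/mol for that change, with eight of ten from +0.3 kcal/mol to +0.9 kcal/mol: this step lies inside that span. A next step of this class computed alike: its barrier at B3LYP-D3(BJ)/def2-SVP plus the class's median, give or take 0.4 kcal/mol, is what to expect at B3LYP-D3(BJ)/def2-TZVP: it held in eight of ten or more of these steps. On this step itself 4.7 kcal/mol with the median added gives 5.4 kcal/mol, 0.0 kcal/mol from the 5.4 kcal/mol at B3LYP-D3(BJ)/def2-TZVP: within that allowance; without the median added the miss is 0.7 kcal/mol; this step is itself among the 38 steps counted.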